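Notes to self on the methoxy shift in `COCN=C(N)N`. What the forecaster could see: the two drawn structures, the list of bonds that change, and the method and medium that were asked for. What it could not see: any energy, any distance, any bond order from the calculation. Everything in the next two paragraphs comes from drawings alone.

The drawings first. The labelled reaction is `C[O:3][CH2:9][N:1]=[C:4](N)N>>C[O:3][C:4](N)(N)[N:1]=[CH2:9]`. In the reactant, O3 carries a methyl group and is bonded to the methylene carbon C9. C9 is bonded to N1, and N1 is doubly bonded to C4, the carbon that also carries two amino groups. In the product `[CH2:9]=[N:1][C:4](N)(N)[O:3]C`, O3 sits on C4 and the methylene carbon is the end of a double bond to N1. So C9-O3 breaks and C4-O3 forms. C4-N1 drops to a single bond, and C9-N1 rises to a double bond. O3, C9, N1 and C4 are the four reacting atoms, so the oxygen can only travel across a ring of four atoms, with N1 as the bridge between the two carbons.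

Now the forecast. The forecaster pictured O3 bound to both carbons at once in that ring. The forecaster reasoned that a shift through four centres has poor overlap, so the barrier should be high. It thought the two amino groups should make C4 reluctant to take up the incoming oxygen. The forecaster argued that the product gives up the conjugated three-nitrogen unit for a tetrahedral carbon and an isolated imine, so the step should cost energy. From that cost the forecaster inferred that the transition state would be late. The new bond was expected to be past the midpoint and the breaking bond to be stretched. The forecaster expected both partial bonds to have lengths usual for a migrating oxygen in a small ring, and it expected the forming one to be the shorter of the two.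

On to the calculation, geometry before energy. The stationary point in the four-membered ring has a single imaginary frequency of 416i cm-1. For the breaking bond, the starting value the calculation gives is C9-O3 measuring 1.43 Å at the reactant end of the path. At the saddle point the calculation gives C9-O3 measuring 2.20 Å at the transition state. On that distance: the forecast of 1.95 Å for C9-O3 is 0.25 Å shorter than the calculated value. For the forming bond the calculation gives C4-O3 measuring 2.27 Å. On that distance: the forecast of 1.85 Å for C4-O3 is 0.42 Å shorter than the calculated value. For reference, the finished bond comes out as C4-O3 measuring 1.44 Å at the product end of the path. Side by side, C9-O3 at the transition state, 2.20 Å, is shorter than C4-O3, 2.27 Å. So the forecast that the forming bond would be the shorter of the two does not hold.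

Next question: how far along is each bond in electronic terms? A convention to fix before that: bond orders are Wiberg bond orders in the IAO basis and charges are IAO charges, at B3LYP-D3(BJ)/def2-SVP. The calculation gives a C9-O3 bond order of 0.29 at the transition state and a C4-O3 bond order of 0.20. Converted to progress, C9-O3 has covered 70% of the way to its product bond order, and C4-O3 has covered 22% of the way to its product bond order. The oxygen's charge is worth noting beside this: the calculation gives -0.40 e on O3 at the reactant end of the path and -0.64 e on O3 at the transition state. The average is what places the saddle point on the path: the two forming and breaking bonds have made 46% of their change in bond order on average. On the position of the transition state: the blind forecast that the transition state would be late does not hold: the transition state is central.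

What does the imaginary mode move? C9-O3 makes up 65% of the stretching of the two forming and breaking bonds in the imaginary mode. On the sequence, along the path C4-O3 lags behind C9-O3, and along the path the bonds change in one stage.

Last, the energies. Convention, once: the level is ωB97M-V/def2-TZVP//B3LYP-D3(BJ)/def2-SVP in the gas phase and the energies are given in electronic energy, unless something else is named; a barrier is counted from the minimum at the reactant end of the path. Between the two ends the calculation gives an 18.5 kcal/mol reaction energy in electronic energy between the minima at the two ends of the path at ωB97M-V/def2-TZVP//B3LYP-D3(BJ)/def2-SVP in the gas phase. For the climb to the four-membered ring the calculation gives a barrier of 60.1 kcal/mol in electronic energy above the minimum at the reactant end of the path at ωB97M-V/def2-TZVP//B3LYP-D3(BJ)/def2-SVP in the gas phase. On the barrier: the blind forecast of 42.0 kcal/mol for the barrier in electronic energy above the minimum at the reactant end of the path at ωB97M-V/def2-TZVP//B3LYP-D3(BJ)/def2-SVP in the gas phase lies 18.1 kcal/mol under the calculated value.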